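A: On seeing `C[C@H:3]([C:6](O)=[C:4]=O)[CH2:5]N` beside `C/[CH:3]=[C:6](/O)[C:4](=O)[CH2:5]N`, the forecaster thought of a shift of a carbon substituent from one end of a three-carbon unit to the other. In the drawn structures C5 carries the amino group, C3 carries the methyl group, C6 carries the hydroxy group, and C4 is the carbon doubly bonded to oxygen.

B: And which bonds change between the two pictures?

A: C5-C3 breaks and C5-C4 forms. The drawn double bond C4-C6 drops to a single bond, and C6-C3 rises to a double bond. The reacting atoms make a ring of four atoms at the saddle point.

B: How did the forecaster argue for the height of the barrier?

A: The forecaster reasoned that a thermal shift of a saturated carbon with retention is electronically disfavoured, so it expected a costly step. It thought that C4 could accept the migrating carbon readily and that the hydroxy group on C6 would feed the developing enol. It also expected the amino group to steady some positive charge on C5 and the methyl group to help the developing alkene at C3. The forecaster concluded that these helps would soften the cost of exchanging one carbon-carbon bond for another.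

B: And the look of the transition state?

A: The forecaster pictured C5 bound partially to both C3 and C4, and it expected a central transition state. It guessed that both partial bonds would be stretched to nearly equal lengths, and that the forming one would be slightly the shorter.

B: Then the geometry. What does the calculation give for the two partial bonds?

A: The saddle point shows lengths of 2.52 Å for C5-C3 and 2.36 Å for C5-C4 at the transition state.

B: Before bond orders, what do the words mean?

A: Here by bond order is meant the Wiberg bond order in the IAO basis, by charge the IAO charge, at B3LYP-D3(BJ)/def2-SVP on the data set's geometries. The calculation gives a bond order of 0.30 for C5-C3 at the transition state and a bond order of 0.29 for C5-C4. On the share of change: C5-C3 has made 70% of its change in bond order, and C5-C4 has made 30% of its change in bond order. For the pair, the two forming and breaking bonds have made 50% of their change in bond order on average.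

B: And the two bonds of the backbone?

A: The calculation gives a bond order of 1.46 for C4-C6 and a bond order of 1.24 for C6-C3. The charges it gives are -0.21 e on C5, 0.24 e on C4 and -0.11 e on C3.

B: Now the energies. By which convention?

A: A word on that: what follows is electronic energy at B3LYP-D3/TZVP in the gas phase wherever nothing else is named, with each barrier counted from the reactant as the data set optimised it on its own. The RGD1 data set reports no path followed from this saddle point at a DFT level; it assigned the saddle point to this reaction with a trained classifier; the energies, at B3LYP-D3/TZVP, are the set's own, and the bond orders and charges are ours, at B3LYP-D3(BJ)/def2-SVP on the set's geometries. The data set lists this step in the opposite direction: the side told here as the reactant is the one that it lists as the product, and the barrier told here is counted from the data set's own energies of the saddle point and of that side.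

B: How high is the barrier?

A: The calculation gives a barrier in electronic energy at B3LYP-D3/TZVP in the gas phase (above the reactant as the data set optimised it on its own) that comes to 63.9 kcal/mol.

B: And the balance between the two sides?

A: The calculation gives a reaction energy in electronic energy at B3LYP-D3/TZVP in the gas phase (between the molecules of the two sides, each as the data set optimised it on its own) that comes to -18.9 kcal/mol. For the back reaction it gives a reverse barrier of 82.8 kcal/mol in electronic energy at B3LYP-D3/TZVP in the gas phase (above the product as the data set optimised it on its own).

B: Item by item, then. The barrier?

A: On the barrier: the blind forecast of 41.0 kcal/mol for the barrier in electronic energy at B3LYP-D3/TZVP in the gas phase (above the reactant as the data set optimised it on its own) came out 22.9 kcal/mol too low.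

B: The position of the transition state?

A: On that: the blind forecast that the transition state would be central holds: this is a central transition state.

B: The breaking bond?

A: On its length: the blind forecast of 2.15 Å for C5-C3 at the transition state came out 0.37 Å too short.

B: The forming bond?

A: On its length: the forecast of 2.05 Å for C5-C4 came out 0.31 Å too short.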